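`CO/[CH:1]=[CH:6]/[CH:7]=[CH:4]/C.N#C[C:2]#[CH:3]>>CO[C@@H:1]1[CH:6]=[CH:7][C@H:4](C)[CH:3]=[C:2]1C#N`

`C/[CH:4]=[CH:7]/[CH:6]=[CH:1]/Cl.N#C[C:2]#[CH:3]>>C[C@@H:4]1[CH:7]=[CH:6][C@H:1](Cl)[C:2](C#N)=[CH:3]1`

The pair shown is made of two reactions of a single class: from left to right as drawn, a Diels-Alder reaction with an alkyne as the dienophile each time.

The single change between the two structures is the group on C1: a methoxy group in the methoxy member, a chloro group in the chloro member. On the left-hand side of each reaction stand two separate molecules. One has a row of four carbons, C1, C6, C7 and C4, with double bonds at C6-C1 and C4-C7, the changed group on C1 and a methyl group on C4. The other is a small alkyne with a triple bond at C3-C2, a hydrogen on C3 and a cyano group on C2. On the right-hand side of each reaction stands one molecule, a six-membered ring made of C1, C6, C7, C4, C3 and C2. Two bonds form, C4-C3 and C1-C2. C6-C1 drops to a single bond, C4-C7 drops to a single bond, and C7-C6 rises to a double bond. C3-C2 is triple on the left-hand side and double on the right-hand side. The changed group sits directly on C1, an atom whose bonds change, on both sides. On the left-hand side C1 is an end of the four-carbon row; on the right-hand side it is a ring carbon next to C2.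

The reaction energies compared are electronic ones, from the single level B3LYP-D3(BJ)/def2-SVP; two reaction energies within 1.0 kcal/mol of each other are too close to call; otherwise the more negative one is named as the lower; both reaction energies are defined alike: the difference between the separate, relaxed molecules of the two sides, with the left-hand side subtracted; reactants and products keep their gas-phase structures, and the solvent model is applied to these in a single-point calculation.

In the gas phase the methoxy member shows a reaction energy of -59.2 kcal/mol, the chloro member one of -64.3 kcal/mol; the two differ by 5.1 kcal/mol, with the chloro member the lower.

In a conductor-like polarizable continuum model of toluene the reaction energy of the methoxy member is -59.2 kcal/mol and that of the chloro member -64.7 kcal/mol, so that the chloro member lies 5.5 kcal/mol lower.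

Subtracting the methoxy member's reaction energy from the chloro member's gives the energy of a formal exchange: the chloro member's reaction forwards, the methoxy member's backwards.

On going from the gas phase to the conductor-like model of toluene the reaction energy of the methoxy member shifts by 0.0 kcal/mol, the one of the chloro member by -0.4 kcal/mol; the difference was -5.1 kcal/mol and becomes -5.5 kcal/mol: a change of 0.4 kcal/mol.

Within the class (67 counted pairs from 89 reactions), the median shift of a reaction energy is 0.6 kcal/mol in size, the median change of a difference 0.2 kcal/mol; eight in ten differences change by 0.5 kcal/mol or less; a lower member can be named in the gas phase in 53 pairs: in the conductor-like model of toluene the same member is lower in 48, the other in none, and the call is too close in 5; this pair was itself counted.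

Given a further pair from this class, take the difference as it stands in the gas phase and use that value in the conductor-like model of toluene: eight pairs out of ten stay within 0.5 kcal/mol; the ranking is kept in 48 of 53 ranked pairs; the 0.2 kcal/mol of a difference compares with 0.6 kcal/mol for a reaction energy on its own: at least double; the 0.5 kcal/mol reflects how the differences scatter, not how accurate the continuum model is.

Carried over unchanged, this pair's difference would be off by 0.4 kcal/mol, within the 0.5 kcal/mol allowed; in the gas phase as in the conductor-like model of toluene, the lower reaction energy belongs to the chloro member.

How often such an estimate holds was counted on some computed cases of the class; for further cases it may hold less often.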